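`C=C[C:3]#[N+:9][O-:8].Clc1cccc([C:2]#[N:4])c1`

Two bonds have to be made here, C3-N4 and O8-C2, and the drawing shows none broken outright: `C=C[C:3]#[N+:9][O-:8].Clc1cccc([C:2]#[N:4])c1>>C=C[c:3]1[n:9][o:8][c:2](-c2cccc(Cl)c2)[n:4]1`. In the nitrile oxide `C=C[C:3]#[N+:9][O-:8]`, C3 carries the vinyl group and is triple-bonded to N9, which holds the positive charge, with the negative charge on O8. The other partner, `[N:4]#[C:2]c1cccc(Cl)c1`, has its cyano group, C2 triple-bonded to N4, on a benzene ring with a chlorine in the meta position. Joining C3 to N4 and O8 to C2 gives `C=C[c:3]1[n:9][o:8][c:2](-c2cccc(Cl)c2)[n:4]1`. That product holds a five-membered ring with two nitrogens, one oxygen and two carbons, and it carries no formal charges. C3, N9 and O8 supply three ring atoms, and C2 and N4 supply the other two. Walking round the ring from C3 gives N9, O8, C2, N4 and back to C3, so O8 sits between N9 and C2. The old links C3-N9, N9-O8 and N4-C2 stand in that ring too. For planning, the vinyl group is worth noting: its carbon-carbon double bond is drawn unchanged on both sides. The step drawn here, read from left to right, is a 1,3-dipolar cycloaddition of a nitrile oxide to a cyano group.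

A synthetic chemist wants a few plain answers from the calculation: where the saddle sits, what the barrier comes to, and in what sequence C3-N4 and O8-C2 appear. In what follows, unless something else is named, barriers are counted from the complex of the two partners and given in electronic energy, in the gas phase, at B3LYP-D3(BJ)/def2-SVP. For the bonds, the bond orders are of Wiberg's kind, in the IAO basis.

Where does the transition state lie? The transition state lies at 29% of the stretch of the path in which the bonds change. Read C3-N4 and O8-C2 at that spot: at 29% of the stretch of the path in which the bonds change, the electronic energy at B3LYP-D3(BJ)/def2-SVP in the gas phase is 17.7 kcal/mol above the complex of the two partners, with C3-N4 at 2.03 Å (bond order 0.32), O8-C2 at 2.29 Å (0.20). How high is the barrier? The calculation gives a barrier that comes to 17.7 kcal/mol above the complex of the two partners, in electronic energy at B3LYP-D3(BJ)/def2-SVP in the gas phase, with a barrier that comes to 19.3 kcal/mol above the complex of the two partners, in electronic energy at ωB97M-V/def2-TZVP//B3LYP-D3(BJ)/def2-SVP in the gas phase beside it. How far have the bond changes come at the transition state? Judged by how far the bond changes have come at the transition state, 22% on average (under 40% early, over 60% late), the transition state is early; the per cent of the stretch says where it lies on the way, which is another measure.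

Do C3-N4 and O8-C2 change together or one after the other? Along the path C3-N4 changes before O8-C2. Each bond has its own midpoint on the path: C3-N4 reaches half of its change at 46% of the stretch of the path in which the bonds change, and O8-C2 reaches half of its change at 66% of that stretch. Along the path the bonds change in one stage.

Now back to C3-N4 and O8-C2, the two bonds that build the ring: at 76% of the stretch of the path in which the bonds change, the electronic energy at B3LYP-D3(BJ)/def2-SVP in the gas phase is 14.7 kcal/mol below the complex of the two partners, with C3-N4 at 1.45 Å (bond order 1.07), O8-C2 at 1.82 Å (0.69). The point at 76% of that stretch is not the path's end: its energy stands 34.0 kcal/mol above the minimum at the product end of the path. The whole step carries a -48.7 kcal/mol reaction energy between the minima at the two ends of the path, in electronic energy at B3LYP-D3(BJ)/def2-SVP in the gas phase.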